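To see which bonds have to be made and broken, read the labels in `CC(C)[C@@:2]1(F)[CH:8]=[CH:1][C:5]1=O>>CC(C)/[C:2](F)=[CH:8]\[CH:1]=[C:5]=O`. As drawn, from left to right, this step is an electrocyclic ring opening of a cyclobutenone to a vinylketene. One bond breaks, C5-C2, and no bond forms between atoms that were apart in the reactant. The reactant is a ketone with four carbons in its ring. C1 and C8 share the ring double bond and carry one hydrogen each. C5 is the carbonyl carbon. C2 is the stereocentre of the ring and carries a fluorine and an isopropyl group. The product is an open chain, with C2 at one end and the oxygen on C5 at the other. C8-C2 rises to a double bond, C1-C8 drops to a single bond, and C5-C1 rises to a double bond. C5 is now doubly bonded to both C1 and oxygen, the ketene unit of the product. C2 is no longer a stereocentre. The comparison is of electronic energies in the gas phase; a reaction energy is the difference between the reactant and the product, each at its lowest located minimum; one set of geometries, optimised at B3LYP-D3(BJ)/def2-SVP, serves both levels. For this step the calculation gives a reaction energy of -6.3 kcal/mol at B3LYP-D3(BJ)/def2-SVP and of -8.0 kcal/mol at B3LYP-D3(BJ)/def2-TZVP: a shift of -1.7 kcal/mol. In this class, with 919 steps counted, the shift has a median of -1.8 kcal/mol, eight of ten from -2.9 kcal/mol to -0.7 kcal/mol; this step is among those counted and lies inside that span. Given a further step of the class, take 1.8 kcal/mol off its reaction energy at B3LYP-D3(BJ)/def2-SVP to estimate the one at B3LYP-D3(BJ)/def2-TZVP, allowing 1.1 kcal/mol, that span's farthest reach from its median; what the margin covers is the shift's spread among the counted steps, not the error of either level. On this step: -6.3 kcal/mol less 1.8 kcal/mol gives -8.1 kcal/mol; at B3LYP-D3(BJ)/def2-TZVP the calculation gives -8.0 kcal/mol, a gap of 0.1 kcal/mol, inside the margin.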